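Student: One saddle point, several barriers in my notes: which number is the barrier of this step?

Tutor: Begin with the bonds in `CC(C)(c1cccnc1)[C:9]#[CH:3].C[S:7][OH:2]>>CC(C)(c1cccnc1)/[CH:9]=[CH:3]/[S@@:7](C)=[O:2]`: C9-H2 and C3-S7 form, and O2-H2 breaks. The hydrogen H2 leaves O2 and lands on C9, the alkyne carbon attached to the carbon that bears two methyl groups and the pyridine ring. S7 bonds to C3, the terminal carbon, which keeps its own hydrogen. C9-C3 is drawn triple on the left and double on the right. Sulfur keeps its methyl group and its oxygen, and that oxygen ends up doubly bonded to it. As drawn, from left to right, this step is a syn addition of a sulfenic acid to an alkyne over five centres, giving the vinyl sulfoxide.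

Three things are open. How high does the saddle point stand above the starting molecules? From which starting point is that height counted? And what becomes of it when the same structures go to other levels of theory?

Barriers are counted from the separated molecules; unless something else is named they are given in electronic energy, in the gas phase, at ωB97M-V/def2-TZVP//B3LYP-D3(BJ)/def2-SVP. For this pair of molecules the calculation finds a 14.5 kcal/mol barrier at ωB97M-V/def2-TZVP//B3LYP-D3(BJ)/def2-SVP in the gas phase, in electronic energy, above the separated molecules.

That is one zero. The two partners also sit together in a complex at the reactant end of the path, and this minimum is a zero of its own. Seen from there, the saddle point has a 21.3 kcal/mol barrier at ωB97M-V/def2-TZVP//B3LYP-D3(BJ)/def2-SVP in the gas phase, in electronic energy, above the complex of the two partners. Both numbers describe one saddle point.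

How far apart do the two zeros lie? Counted from the complex of the two partners the barrier in electronic energy at B3LYP-D3(BJ)/def2-SVP in the gas phase is 10.5 kcal/mol higher than counted from the separated molecules. One caution: in a basis of this size each partner borrows the other's basis functions once the two are close, which lowers the complex and the transition state by a few kcal/mol against the separated molecules (basis-set superposition).

Now hold the structures fixed and change only the method that assigns the energy. Level after level on the same structures (the saddle point and the minima on both sides, from B3LYP-D3(BJ)/def2-SVP), the barrier in electronic energy above the separated molecules in the gas phase reads 8.6 kcal/mol at B3LYP-D3(BJ)/def2-SVP, 9.0 kcal/mol at B3LYP-D3(BJ)/6-31G(d), 17.4 kcal/mol at M06-2X/6-311+G(d,p), 16.8 kcal/mol at ωB97X-D/6-311+G(d,p) and 14.5 kcal/mol at ωB97M-V/def2-TZVP.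

Each of these can also be set beside the level that produced the geometries. Begin with the pair that shares a functional: set against B3LYP-D3(BJ)/def2-SVP, B3LYP-D3(BJ)/6-31G(d)//B3LYP-D3(BJ)/def2-SVP moves the barrier, counted from the separated molecules, by 0.4 kcal/mol, which counts as about the same, both in electronic energy in the gas phase. Then, set against B3LYP-D3(BJ)/def2-SVP, M06-2X/6-311+G(d,p)//B3LYP-D3(BJ)/def2-SVP raises the barrier, counted from the separated molecules, by 8.8 kcal/mol, both in electronic energy in the gas phase. And set against B3LYP-D3(BJ)/def2-SVP, ωB97X-D/6-311+G(d,p)//B3LYP-D3(BJ)/def2-SVP raises the barrier, counted from the separated molecules, by 8.2 kcal/mol, both in electronic energy in the gas phase.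

Where does the step lead? With S7 on C3 and the former H2 on C9, the vinyl sulfoxide stands at the other end of the path. The step shows a reaction energy of -24.6 kcal/mol at ωB97M-V/def2-TZVP//B3LYP-D3(BJ)/def2-SVP in the gas phase, in electronic energy, between the minima at the two ends of the path. The two ends also give a reaction energy of -16.1 kcal/mol at B3LYP-D3(BJ)/def2-SVP in the gas phase, in electronic energy, between the minima at the two ends of the path.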